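`O=[c:6]1[o:2][c:7](-c2ccc(-c3ccccn3)cc2)[n:5][s:8]1`

The bonds that change in this step are C7-O2, S8-C6, C7-N5 and C6-O2, and you can find all four in the reaction as drawn: `O=[c:6]1[o:2][c:7](-c2ccc(-c3ccccn3)cc2)[n:5][s:8]1>>O=[C:6]=[O:2].c1ccc(-c2ccc([C:7]#[N+:5][S-:8])cc2)nc1`. The step drawn here, read from left to right, is a loss of carbon dioxide from a 1,3,4-oxathiazol-2-one to a nitrile sulfide.

Start on the left. What is the reactant? It holds a ring of five atoms, C6, O2, C7, N5 and S8 in that order, with S8 bonded back to C6. What stands on these ring atoms? C6 carries an exocyclic carbonyl oxygen and is bonded to S8, to O2 and to that oxygen. C7 is bonded to O2 and N5 and carries a benzene ring. That benzene ring bears a pyridine ring at the position para to C7, attached through the pyridine carbon next to the ring nitrogen. Look at O2, N5 and S8 and you find that each has its two ring neighbours and no further group.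

Now go to the right. What has become of those atoms? You see two molecules. One is carbon dioxide, made of C6, O2 and the carbonyl oxygen. The other is the nitrile sulfide, a chain of C7, N5 and S8, with the same two linked aromatic rings still on C7. In that chain, C7 and N5 are joined by a triple bond, N5 carries a formal positive charge, and S8 is the end atom with a formal negative charge.

Which bonds does that take? Two break: C7-O2 breaks, and S8-C6 breaks. Cut the ring at those two places and it comes apart into a fragment of C6 and O2 and a fragment of C7, N5 and S8. No bond forms between atoms that stood apart. C6-O2 rises to a double bond, the second carbon-oxygen double bond at C6. C7-N5 is a ring bond on the left and the triple bond of the chain on the right. The nitrogen and the sulfur stay bonded throughout, and no bond within the two aromatic rings changes in the equation.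

Energies are electronic, at B3LYP-D3(BJ)/def2-SVP in the gas phase, counted from the minimum at the reactant end of the path; how far a bond has come means the share made of its change in Wiberg bond order between the path's two ends. This step's barrier is 33.4 kcal/mol and its reaction energy +8.2 kcal/mol. The saddle point in numbers: C7-O2 2.05 Å (bond order 0.27) and S8-C6 2.19 Å (bond order 0.53). At the saddle point the two breaking bonds have come 62% of their way on the mean; its class, 44 steps computed alike, has a median of 62%, with eight of ten from 61% to 63%: this step lies at that median. These steps split at their median reaction energy, +8.6 kcal/mol: the less uphill half has its saddle points at a median of 62%, the other half at 62%: in this class the two halves do not part clearly; this step is of the less uphill half. Beside two other classes computed alike, from the most downhill on, each with its median reaction energy and the median of how far the bonds have come at its saddle points: 120 steps of the kind an epoxidation of an alkene by a peracid (the Prilezhaev reaction): -52.6 kcal/mol, 28%; 94 steps of the kind a six-electron ring closure of a dienylketene to a cyclohexa-2,4-dienone: -28.2 kcal/mol, 28%; this step's own class, 44 steps: +8.6 kcal/mol, 62%. Over the steps of this step's class the bond in C7-O2's place is the further along at the saddle point in 100 of every 100, the one in S8-C6's place in 0; in 0 the two are level or no call can be made; in this step C7-O2 is the further along. On the same geometries the more reliable ωB97M-V/def2-TZVP gives this step a barrier of 41.0 kcal/mol. For steps of this kind ωB97M-V/def2-TZVP puts the reaction energy about 9 kcal/mol higher than B3LYP-D3(BJ)/def2-SVP does, which would make it about +17 kcal/mol for this step. At ωB97M-V/def2-TZVP the median reaction energy for this step's class would be about +18 kcal/mol in place of +8.6 kcal/mol.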